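Which bonds change when these two molecules join, and how far does the barrier of that step differ from one setting of the calculation to another?

Start from the groups on the reacting atoms, as the drawing shows them: `CC[N+:9](=[CH2:5])[O-:7].NC(=O)[CH:3]=[CH2:2]>>CC[N:9]1[CH2:5][C@@H:3](C(N)=O)[CH2:2][O:7]1`. In the left-hand molecule, N9 carries an ethyl group and is bonded to two reacting atoms: C5, a methylene end joined to N9 by a double bond, and O7, joined to N9 by a single bond. N9 bears a formal positive charge and O7 a formal negative one, so the molecule as a whole has no net charge. In the right-hand molecule, a carbon-carbon double bond joins C3 and C2. C3 bears one hydrogen and the amide group, whose carbonyl carbon is bonded directly to C3, and C2 is a methylene end.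

Now read across the arrow. In the product, C5 is bonded to C3, O7 is bonded to C2, and N9 bears no formal charge. These links close a ring of five atoms, which run N9, C5, C3, C2, O7 and back to N9. The ethyl group stays on N9 and the amide group stays on C3, outside the ring in both cases. C5 and C2 carry two hydrogens each in both drawings, and C3 keeps its one hydrogen, but C3 is now a stereocentre, drawn with one configuration. So two new bonds appear in the same step: C5-C3 forms, O7-C2 forms, and C5-N9 and C3-C2 each drop to a single bond. The saddle point of this step is exo, with the amide carbonyl group s-trans to the C3-C2 double bond, and at the saddle the reacting atoms form a ring of five atoms.

Each number in a solvent rests on single points at the gas-phase geometries, in electronic energy at B3LYP-D3(BJ)/def2-SVP, and is set against the gas phase; the barrier is counted from the complex of the two partners; up to 0.5 kcal/mol counts as about the same.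

The calculation gives this step a barrier of 16.5 kcal/mol in the gas phase.

The conductor-like model raises the barrier by 0.2 kcal/mol in acetonitrile and raises it by 0.1 kcal/mol in toluene: both count as about the same as in the gas phase.

SMD lowers the barrier by 0.2 kcal/mol in acetonitrile and raises it by 0.2 kcal/mol in toluene: both count as about the same as in the gas phase.

Which of the two continuum models is used, the conductor-like one or SMD, moves the barrier by no more than 0.5 kcal/mol for either solvent.

By charge is meant the IAO charge.

The labelled atoms are C5, N9 and O7 of the left-hand molecule and C3 and C2 of the right-hand one; at them C5-C3 and O7-C2 form, and C5-N9 and C3-C2 each drop to a single bond.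

The labelled atoms bear 0.28 e less charge, whatever its sign, at the transition state than at the reactant end of the path.

Of every 100 steps computed alike whose labelled atoms bear over 0.10 e less charge, signs aside, at the transition state, acetonitrile in the conductor-like model lowers the barrier in 31, leaves it about the same in 36 and raises it in 33: this step is one of the 36 with about the same barrier; in SMD acetonitrile leaves this step's barrier about the same.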